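Every bond stays in place across this step, and one drawing serves for both ends: `Clc1ccc(S(=O)(=[O:4])[C:6]([C:3](=[O:2])[NH:9][c:7]2[n:5]nc(s2)-c2ccccc2C)(C)[CH3:8])cc1`. The amide nitrogen N9 carries H9 and the thiadiazole ring, which it meets at C7. That ring holds the nitrogen N5 beside C7, a sulfur on the other side of C7, and a tolyl group at its far carbon, with the tolyl methyl beside the ring junction. On the acyl side, the carbonyl carbon C3 bears O2 and leads to C6, a quaternary carbon with two methyls, one of them C8, and a sulfonyl group. O4 is one oxygen of that sulfonyl, and a para-chlorophenyl ring sits beyond it.

The step is a rotation about the bond from carbon to nitrogen of an N-aryl amide. The hinge is C3-N9, with O2 on one end and H9 and C7 on the other. The source of both geometries and energies is OrbMol v2, which is a neural network potential.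

The drawing leaves several matters open. Which group faces O2 at each end? How far does C3-N9 stretch on the way over? Does N9 keep its three bonds in one plane? Does H9 stay in touch with O4? Do the thiadiazole ring and the sulfonyl-bearing carbon sit still? What does the trip cost?

Begin at the hinge. Before the turn C7 stands on the side of O2, and after the turn H9 does. The dihedral angle O2-C3-N9-H9 moves from about 175° through 60° at the transition state to about 5°, and the torsion angle O2-C3-N9-C7 moves from about 10° through -75° in the transition structure to about -165°. At the transition state both groups on N9 lean toward O2, one on each face of the carbonyl plane. At the saddle point C3-N9 reads 1.44 Å; it is 1.36 Å before the turn and 1.38 Å after the turn. Before the turn the total of the bond angles around N9 is 358°, at the transition state about 345°, after the turn 360°. C3-C6 stays at 1.53 Å throughout.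

Now the neighbours. H9···O4 moves from 2.0 Å before the turn to 2.9 Å in the transition structure and to 4.5 Å after the turn. On the ring side of N9, a turn about C7-N9 comes with the motion. Before the turn the tilt about C7-N9, counted from flat, is about 10°, at the saddle point about 25°, after the turn about 70°. On the acyl side, the group joined through C3-C6 turns as well. The torsion N9-C3-C6-C8 is about 175° before the turn, -146° in the transition structure and about -100° after the turn.

Now the energies. Values are gas-phase electronic energy, counted from the starting form, unless noted. This step carries a barrier of 21.4 kcal/mol in electronic energy. The barrier rests on a single starting conformer. The thermal corrections give 20.5 kcal/mol as the free energy of activation at 298 K and one atmosphere (low modes treated after Grimme). The end lies 15.6 kcal/mol above the start in electronic energy, and in free energy at 298 K the end lies at 15.1 kcal/mol against the start. OrbMol v2 was built to copy ωB97M-V in def2-TZVPD. The final form faces a barrier of 5.8 kcal/mol in electronic energy for the way back. Just one of the two paths over the top was followed.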